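The bonds to be made and broken are named by the labels in `F[C:3](=[CH2:1])/[CH:8]=[CH:2]\[CH3:6]>>F/[C:3]([CH3:1])=[CH:8]/[CH:2]=[CH2:6]`: H6-C1 forms and H6-C6 breaks. As drawn, from left to right, this step is a [1,5]-sigmatropic hydrogen shift.

The reactant, `[CH2:1]=[C:3](F)/[CH:8]=[CH:2]\[CH3:6]`, is an open chain of five carbons, running C1, C3, C8, C2, C6. It has two double bonds as drawn, C1-C3 and C2-C8, joined by the single bond C3-C8. C1 is a methylene end with two hydrogens. C6 is a methyl group at the other end of the chain, and H6 is one of its three hydrogens. The product, `[CH2:6]=[CH:2]/[CH:8]=[C:3](\[CH3:1])F`, has the same five carbons in the same sequence, and the two ends have traded places: C1 is now the methyl group, with the former H6 among its three hydrogens, and C6 is the methylene end.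

Four carbon-carbon bonds change along with the two bonds to H6. C6-C2 rises to a double bond. C2-C8 drops to a single bond. C8-C3 rises to a double bond. C3-C1 drops to a single bond. The chain itself stays intact, and H6 is the one atom that changes its partner.

The one atom on the chain other than carbon and hydrogen is fluorine. It sits on C3, the second carbon of the chain, and it stays there on both sides of the reaction. C3 carries no hydrogen. It is bonded directly to C1, the carbon that receives H6, so the fluorine stands next to one reacting end. C6, the carbon that gives up H6, bears hydrogens and the chain alone, and C8 and C2 each bear one hydrogen.

The drawn stereochemistry belongs to the account as well. In the reactant, C3 and C6 stand on the same side of the double bond C2-C8. In the product, C1 and C2 stand on the same side of the double bond C3-C8, with the fluorine on the opposite side from C2. The path of this step runs between these two dienes.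

Energies are electronic, at B3LYP-D3(BJ)/def2-SVP in the gas phase, counted from the minimum at the reactant end of the path; how far a bond has come means the share made of its change in Wiberg bond order between the path's two ends. 33.6 kcal/mol is the barrier, -0.8 kcal/mol the reaction energy. The saddle point in numbers: H6-C1 1.45 Å (bond order 0.46) and H6-C6 1.44 Å (bond order 0.46). The 508 steps of its class, computed alike, have a median of 49% for how far the two forming and breaking bonds have come at the saddle point, and eight of ten lie between 47% and 51%; here it is 50% on the mean: this step lies at the upper edge of that span, within a point of its end. Cut in two at their median reaction energy, -3.4 kcal/mol, these steps stand so: the half with the lower reaction energies has its saddle points at a median of 49%, the other half at 50%: within a point of each other: in this class the two halves do not part; this step is of the half with the higher reaction energies. Taken class by class, 87 classes computed alike: the classes' saddle points lie at a median of 27% in the third with the most downhill median reaction energies (-107.9 kcal/mol to -31.5 kcal/mol), 39% in the middle third, 51% in the third at the uphill end (-9.5 kcal/mol to +39.7 kcal/mol); this step's class, at -3.4 kcal/mol, belongs to the last third; for related steps textbooks know this direction, the more downhill the earlier the saddle point, as the Hammond postulate. Within 2 points of the median of this step's class: there lie eight of ten or more of its steps, and so much a next step of the class has to allow for.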